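`COC(=O)c1ccc([C@@H:7]([F:8])[CH2:9][SiH2:1]C)cc1`

C7 carries F8, one hydrogen and a benzene ring whose para position holds a methyl ester group, and it is bonded to the methylene carbon C9. C9 is in turn bonded to Si1, which bears a methyl group and two hydrogens. The step runs as `COC(=O)c1ccc([C@@H:7]([F:8])[CH2:9][SiH2:1]C)cc1>>COC(=O)c1ccc([CH:7]=[CH2:9])cc1.C[SiH2:1][F:8]`. The step drawn here, read from left to right, is a four-centre beta-elimination of a 2-substituted ethylsilane. Si1-F8 forms, while C7-F8 and Si1-C9 break, and C9-C7 rises to a double bond.

The forecaster reasoned that silicon on C9 would assist the loss of fluoride from C7. It reasoned that Si1 would readily accept a fifth contact and that F8 could begin bonding to Si1 while still attached to C7. Fluorine was expected to shift to Si1 with Si1-C9 staying nearly intact, and only then should Si1-C9 give way with the double bond forming. The forecaster therefore expected C7-F8 to change before Si1-C9. It also expected a path in two stages through one transition state, with fluorine migration first and silicon departure second. The forecaster argued that the aryl ring on C7 would lower the barrier and that the para ester group would partly cancel that benefit. It judged that the four-membered arrangement would add a cost of its own. The forecaster inferred the height of the barrier from the balance of these effects. The forecaster judged that the transition state would be central, with the carbon-fluorine bond well broken and the cleavage of the silicon-carbon bond still developing.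

Unless something else is named, barriers are counted from the minimum at the reactant end of the path and given in electronic energy, in the gas phase, at B3LYP-D3(BJ)/def2-SVP. Bond orders are Wiberg bond orders in the IAO basis and charges are IAO charges. Along the path, attention goes to F8 and its two partners, Si1 and C7, and to Si1-C9: the point at 3% of the stretch of the path in which the bonds change has an electronic energy at B3LYP-D3(BJ)/def2-SVP in the gas phase of 7.7 kcal/mol above the minimum at the reactant end of the path, with 2.49 Å for Si1-F8 (bond order 0.05), 1.91 Å for Si1-C9 (0.87), 1.43 Å for C7-F8 (0.80).

Where does the transition state lie? The transition state comes at 52% of the stretch of the path in which the bonds change. The blind forecast that the transition state would be central holds: judged by how far the bond changes have come at the transition state, 50% on average (under 40% early, over 60% late), the transition state is central; the per cent of the stretch says where it lies on the way, which is another measure.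

For the height of the climb, the calculation gives a 30.7 kcal/mol barrier in electronic energy above the minimum at the reactant end of the path at ωB97M-V/def2-TZVP//B3LYP-D3(BJ)/def2-SVP in the gas phase. Beside it stands a 32.3 kcal/mol barrier in electronic energy above the minimum at the reactant end of the path at B3LYP-D3(BJ)/def2-SVP in the gas phase. The blind forecast of 34.0 kcal/mol for the barrier in electronic energy above the minimum at the reactant end of the path at B3LYP-D3(BJ)/def2-SVP in the gas phase proved 1.7 kcal/mol too high, which counts as a hit.

Do C7-F8 and Si1-C9 change together or one after the other? The blind forecast that C7-F8 would change before Si1-C9 along the path holds: along the path Si1-C9 lags behind C7-F8. In numbers, C7-F8 has made half of its change by 44% of the stretch of the path in which the bonds change, and Si1-C9 has made half of its change by 60% of that stretch. C7-F8 is further along than Si1-C9 at the transition state. As for the shape of the path, the blind forecast that the path would run in two stages does not hold: the path has a single stage.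

On the descent the bonds to read are again Si1-F8, Si1-C9 and C7-F8: the point at 97% of the stretch of the path in which the bonds change has an electronic energy at B3LYP-D3(BJ)/def2-SVP in the gas phase of 6.1 kcal/mol above the minimum at the reactant end of the path, with 1.66 Å for Si1-F8 (bond order 0.65), 2.65 Å for Si1-C9 (0.09), 2.37 Å for C7-F8 (0.02). From the point at 97% of that stretch the energy has 24.5 kcal/mol yet to fall to the minimum at the product end of the path. The step has a reaction energy of -18.4 kcal/mol in electronic energy between the minima at the two ends of the path at B3LYP-D3(BJ)/def2-SVP in the gas phase.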